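`Clc1cccc([C:1]#[N+:6][O-:2])c1.CS[CH:7]=[CH2:9]`

The ring to keep your eye on holds five reacting atoms at the transition state, C1, N6, O2, C7 and C9, in this reaction: `Clc1cccc([C:1]#[N+:6][O-:2])c1.CS[CH:7]=[CH2:9]>>CS[C@H:7]1[O:2][N:6]=[C:1](c2cccc(Cl)c2)[CH2:9]1`. On one side stands a nitrile oxide, `[O-:2][N+:6]#[C:1]c1cccc(Cl)c1`. Its three-atom chain runs C1, N6, O2, with a triple bond between C1 and N6, a formal plus charge on N6 and a formal minus charge on O2. C1 carries the aryl ring, and the chlorine stands meta to C1 on that ring. The partner is the alkene `[CH2:9]=[CH:7]SC`: C7 carries the sulfur with its methyl group, C9 is the methylene end, and C9-C7 is the double bond.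

Put the two ends of the chain on the two ends of the alkene and a new ring closes. C1-C9 forms and O2-C7 forms in the same step, and no bond breaks outright. C9-C7 drops to a single bond. C1-N6 is triple in the nitrile oxide and double in the product, `CS[C@@H:7]1[CH2:9][C:1](c2cccc(Cl)c2)=[N:6][O:2]1`. O2 and N6 stay joined, and the product carries no formal charges. Read round the product ring from the oxygen: O2, N6, C1, C9, C7, and back to O2. The sulfur group ends up on C7, the ring carbon bound to O2. The aryl ring stays on C1, and C9 is now a ring methylene between C1 and C7. C7 holds four different groups: hydrogen, sulfur, O2 and C9. It is a stereocentre in the product.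

As a synthetic chemist, I want one thing from the calculation here: how high is the barrier for this step?

Energies are electronic, at B3LYP-D3(BJ)/def2-SVP; the barrier is counted from the complex of the two partners; each number in a solvent rests on single points at the gas-phase geometries and is set against the gas phase; 0.5 kcal/mol or less counts as about the same. For this saddle point, the calculation gives a barrier of 14.7 kcal/mol in the gas phase. For acetonitrile, the conductor-like model lowers the barrier by 0.1 kcal/mol; SMD lowers it by 0.6 kcal/mol: the first counts as about the same as in the gas phase. For toluene, the conductor-like model lowers the barrier by 0.1 kcal/mol; SMD lowers it by 0.2 kcal/mol: both count as about the same as in the gas phase. Between the two solvents in the conductor-like model the barrier differs by 0.0 kcal/mol, which counts as about the same. Charges are IAO charges. The labelled atoms are C1, N6 and O2 of the nitrile oxide chain with C7 and C9 of the alkene, and at them C1-C9 and O2-C7 form, C9-C7 drops to a single bond and C1-N6 goes from triple to double. At the transition state the labelled atoms bear 0.13 e less charge, signs aside, than at the reactant end of the path. In every 100 steps computed alike whose labelled atoms bear over 0.10 e less charge, signs aside, at the transition state, acetonitrile in the conductor-like model lowers the barrier in 31, raises it in 32 and leaves it about the same in 37: this step belongs to the 37 with about the same barrier; in SMD acetonitrile lowers this step's barrier.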